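Both paths start from the same two molecules, `[CH:6]#[N+:2][CH2-:4]` and `C[Si](C)(C)O[CH:1]=[CH2:9]`. Going along the chain: C6 carries one hydrogen and a triple bond to N2, N2 has the formal plus charge, and C4 is a methylene end with the formal minus charge. In the other molecule, C1 carries the oxygen with its trimethylsilyl group, and C9 is the methylene end of the double bond. Each product drawn has a five-membered ring with one nitrogen in it and a double bond from that nitrogen to a carbon.

The fork is the pairing. C4 and C6 each bond to one of C1 and C9, and there are two ways to do that. Path 1 pairs them as `[CH:6]#[N+:2][CH2-:4].C[Si](C)(C)O[CH:1]=[CH2:9]>>C[Si](C)(C)O[C@H:1]1[CH2:4][N:2]=[CH:6][CH2:9]1`: C6-C9 forms and C4-C1 forms. C9-C1 drops to a single bond and C6-N2 to a double bond. Its product is `C[Si](C)(C)O[C@@H:1]1[CH2:9][CH:6]=[N:2][CH2:4]1`, where C1 is bonded to C4 and C9, and C9 to C6. Path 2 pairs them as `[CH:6]#[N+:2][CH2-:4].C[Si](C)(C)O[CH:1]=[CH2:9]>>C[Si](C)(C)O[C@@H:1]1[CH:6]=[N:2][CH2:4][CH2:9]1`: C6-C1 forms and C4-C9 forms. C1-C9 drops to a single bond and C6-N2 to a double bond. Its product is `C[Si](C)(C)O[C@@H:1]1[CH:6]=[N:2][CH2:4][CH2:9]1`, where C1 is bonded to C6 and C9, and C9 to C4.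

Open questions. At each transition state, how far has each new bond come, and is one of the two ahead? What charges do the carbons carry there? How high is each barrier? Can one path be named from the barriers? Which product lies lower?

Bonds to begin with. The bond orders are of Wiberg's kind, in the IAO basis and the charges are IAO charges, at B3LYP-D3(BJ)/def2-SVP. Following path 1 along, at the transition state of path 1, C4-C1 and C6-C9 are about equally far along. Path 2 pairs the carbons the other way, and C4-C9 and C6-C1 are about equally far along at the transition state of path 2. For the position on the path, the transition state is early in both paths. Side by side, the two paths are about the same in the mean share of their change in bond order that the two forming bonds have made, the charge on C6 and the synchronicity, all at the transition state.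

Now the heights. Unless something else is named, an energy here is an electronic energy at ωB97M-V/def2-TZVP on geometries from B3LYP-D3(BJ)/def2-SVP in the gas phase and a barrier is counted from the separated molecules. Both paths have a barrier to cross, and the barrier in electronic energy above the separated molecules at ωB97M-V/def2-TZVP//B3LYP-D3(BJ)/def2-SVP in the gas phase on path 2, 10.1 kcal/mol, and that on path 1, 10.6 kcal/mol, are about the same. Set as a gap, the barrier in electronic energy above the separated molecules at ωB97M-V/def2-TZVP//B3LYP-D3(BJ)/def2-SVP in the gas phase of path 1 and that of path 2 lie 0.5 kcal/mol apart, which counts as about the same. On naming one path, path 2 and path 1 lie too close to name a winner.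

Next, what differs at the two saddle points: the atoms that meet. On path 1, C4 meets C1 and C6 meets C9. On path 2, C4 meets C9 and C6 meets C1. The optimised structure of path 1 has C4 with a charge of -0.23 e at the transition state of path 1, C1 with a charge of 0.04 e and C9 with a charge of -0.35 e. That of path 2 has C4 with a charge of -0.21 e at the transition state of path 2, C1 with a charge of 0.08 e and C9 with a charge of -0.39 e.

Past the saddle points lie the two rings, and for those products the reaction energy in electronic energy between the separate, relaxed molecules of the two sides at ωB97M-V/def2-TZVP//B3LYP-D3(BJ)/def2-SVP in the gas phase on path 1, -74.4 kcal/mol, is lower than that on path 2, -73.1 kcal/mol. The method behind the geometries has its own pair of barriers, and the barrier in electronic energy above the separated molecules at B3LYP-D3(BJ)/def2-SVP in the gas phase on path 2, 7.2 kcal/mol, and that on path 1, 7.7 kcal/mol, are about the same.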